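I start with the drawing: `CC[S@:3](=O)CC#N.C1CC1[C:7](=[O:4])[O:2][OH:6]>>CC[S:3](=O)(CC#N)=[O:6].C1CC1[C:7]([OH:4])=[O:2]`. On the left, S3 carries an ethyl group, one oxygen and a methylene that bears the cyano group. That sulfur belongs to `CC[S@](=O)CC#N`. The other molecule is `[O:4]=[C:7]([O:2][OH:6])C1CC1`. It carries a three-membered carbon ring. That ring sits on C7. C7 also holds O4 by a double bond and O2 by a single bond. O2 is joined to O6, and O6 carries H6.

Now the right side. S3 holds O6 as a new oxygen. The ethyl group, the methylene and the old oxygen all stay on S3. The former H6 stands on O4. C7 keeps its ring, O2 and O4. I count the changes one bond at a time: S3-O6 forms, H6-O4 forms, O6-H6 breaks, O6-O2 breaks. Two bonds form and two break. C7-O4 drops to a single bond, and O2-C7 rises to a double bond.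

As drawn, from left to right, this step is an oxidation of a sulfoxide to a sulfone by a peracid. The barrier is computed for the neutral sulfoxide and the neutral peracid in the gas phase, so it gives no rate, and this step alone does not show how a sulfoxide compares with its sulfide.

I fix my terms now. Energies are given in electronic energy at B3LYP-D3(BJ)/def2-SVP in the gas phase and a barrier is counted from the complex of the two partners, unless something else is named. The charges are IAO charges and the bond orders are of Wiberg's kind, in the IAO basis.

Now I follow the atoms from the reactant end. O6 is the atom that trades partners. I keep my eye on S3-O6 and O6-O2. 26% into the stretch of the path in which the bonds change, the electronic energy at B3LYP-D3(BJ)/def2-SVP in the gas phase stands at 12.0 kcal/mol above the complex of the two partners; S3-O6 is 2.26 Å long (bond order 0.18), H6-O4 is 1.65 Å long (0.13), O6-H6 is 1.00 Å long (0.72), O6-O2 is 1.61 Å long (0.75).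

Where does the transition state lie? The transition state comes at 48% of the stretch of the path in which the bonds change. How high does the climb reach there? I read a 15.1 kcal/mol barrier at B3LYP-D3(BJ)/def2-SVP in the gas phase, in electronic energy, above the complex of the two partners. Right beside it stands a 23.9 kcal/mol barrier at ωB97M-V/def2-TZVP//B3LYP-D3(BJ)/def2-SVP in the gas phase, in electronic energy, above the complex of the two partners.

How far have the four bonds come at that point? The four forming and breaking bonds have made 28% of their change in bond order at the transition state, on average: by that measure (under 40% early, over 60% late) it is early; where it lies on the way, in per cent of the stretch, is another measure.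

Do the bonds change together or one after the other? Along the path S3-O6 lags behind O6-O2, and along the path O6-H6 lags behind O6-O2. Do O6-H6 and H6-O4 keep pace with each other? Along the path H6-O4 and O6-H6 change together. I write that down and commit to it. The path runs in one stage.

Next I turn to H6, the atom that O6 hands to O4. 74% into the stretch of the path in which the bonds change, the electronic energy at B3LYP-D3(BJ)/def2-SVP in the gas phase stands at 8.9 kcal/mol above the complex of the two partners; S3-O6 is 1.82 Å long (bond order 0.66), H6-O4 is 1.46 Å long (0.28), O6-H6 is 1.10 Å long (0.58), O6-O2 is 2.09 Å long (0.20).

The point at 74% of that stretch is not the path's end: its energy stands 72.3 kcal/mol above the minimum at the product end of the path. The step comes out at a -63.4 kcal/mol reaction energy at B3LYP-D3(BJ)/def2-SVP in the gas phase, in electronic energy, between the minima at the two ends of the path. A basis as small as def2-SVP describes oxidised sulfur poorly. On the same geometries the more reliable ωB97M-V/def2-TZVP gives this step a reaction energy of -76.9 kcal/mol.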